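The structures are drawn as `O=[N+]([O-])c1cccc(C[CH2:3][C:6](=O)[CH:7]=[N+:2]=[N-:5])c1>>[N:5]#[N:2].O=[N+]([O-])c1cccc(C[CH2:3][CH:7]=[C:6]=O)c1`. The starting molecule is a diazoketone. Its carbonyl carbon, C6, bears the oxygen atom and has two carbon neighbours. One is C3, a methylene carbon. The other is C7, which carries one hydrogen atom and the diazo group, with N2 bound to C7 and N5 at the terminus. C3 is attached to a second methylene group, and that group stands on a benzene ring. The ring carries a nitro group meta to the chain, and one methylene group lies between C3 and the ring.

In the step as drawn, C7-N2 breaks, and N2 and N5 depart as dinitrogen, a small molecule with a triple bond between these two atoms. In the same step C3-C6 breaks and C3-C7 forms, which carries the chain from the carbonyl carbon over to its neighbour. C6-C7 rises to a double bond. The organic product is a ketene in which C6 bears the oxygen atom and C7 bears its hydrogen atom and C3.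

The numbers of 47 reactions of our own computing, each, as drawn, a Wolff rearrangement, stand together on a card (a summary in numbers, counted over reactions of one class) of this reaction's class; without exception they start from a diazoketone whose carbonyl carbon is bound to a CH2 group or a saturated CH group. Electronic energies throughout, at ωB97M-V/def2-TZVP//B3LYP-D3(BJ)/def2-SVP in the gas phase; barriers are measured from the minimum at the reactant end of the path. The barriers on the card centre on a median of 33.9 kcal/mol and, for eight of ten, stay between 32.7 kcal/mol and 37.0 kcal/mol. As an estimate for a member left out, the median of the others has a mean absolute error of 1.4 kcal/mol; for 81% of the members it lies within two kcal/mol. This reaction's own estimate, made without it, is 33.9 kcal/mol. This reaction's barrier from the calculation itself is 35.1 kcal/mol. The range of eight in ten of the card's barriers has this one inside it. Estimate and calculation lie 1.2 kcal/mol apart, the estimate too low; on the mean the card errs by 1.4 kcal/mol, so this miss is about as large. At the saddle point, in eight of ten of the card's reactions C3-C7 measures between 2.21 Å and 2.28 Å; the card's estimate is 2.24 Å, the calculated length 2.22 Å; in eight of ten of the card's reactions C3-C6 measures between 1.59 Å and 1.66 Å; the card's estimate is 1.61 Å, the calculated length 1.60 Å; in eight of ten of the card's reactions C7-N2 measures between 2.09 Å and 2.22 Å; the card's estimate is 2.16 Å, the calculated length 2.14 Å.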